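Begin with what can be read off the drawing, and trust nothing beyond it yet. Both paths leave from a six-membered ring that holds one oxygen, a carbonyl group, one carbon-carbon double bond and a benzyl substituent: `O=C1OCC=C[C@@H]1Cc1ccccc1` for the E-alkene path and `O=C1OCC=C[C@H]1Cc1ccccc1` for the Z-alkene path. These drawings are mirror images, and either enantiomer can take either path. Both end in the same small molecule, `O=C=O`, and a diene that keeps the benzyl group. With the reacting atoms labelled, the E-alkene path is drawn as `O=[C:7]1[O:5][CH2:9][CH:2]=[CH:6][C@@H:8]1Cc1ccccc1>>O=[C:7]=[O:5].c1ccc(C/[CH:8]=[CH:6]/[CH:2]=[CH2:9])cc1`, and the Z-alkene path as `O=[C:7]1[O:5][CH2:9][CH:2]=[CH:6][C@H:8]1Cc1ccccc1>>O=[C:7]=[O:5].c1ccc(C/[CH:8]=[CH:6]\[CH:2]=[CH2:9])cc1`.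

What must change is the same on both. Two bonds break, C8-C7 and C9-O5, and the ring opens in the same step. Further bonds change character in the drawing: C8-C6 rises to a double bond, C2-C9 rises to a double bond, O5-C7 rises to a double bond, and C6-C2 drops to a single bond.

Where, then, is the fork? The bonds are the same and the name differs: the new double bond at C8-C6 comes out as the E-alkene on one path and as the Z-alkene on the other. Three things are open. How far has each breaking bond come at each transition state? How high is each barrier? Does the geometry of the alkene leave any trace in the saddle points, or are they two copies of one structure?

To speak of how far a bond has come, a definition is needed: bond orders are Wiberg bond orders in the IAO basis and charges are IAO charges, at B3LYP-D3(BJ)/def2-SVP.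

Take the E-alkene path. What has to be known is the state of the two breaking bonds at the saddle point, and the optimised structure has 1.82 Å for C8-C7 and 2.14 Å for C9-O5 at the E-alkene transition state. The Z-alkene path faces that question as well, and its saddle point shows 1.78 Å for C8-C7 and 2.18 Å for C9-O5 at the Z-alkene transition state.

Lengths give no height. A height needs a convention: the level is ωB97M-V/def2-TZVP//B3LYP-D3(BJ)/def2-SVP in the gas phase, the energies are given in electronic energy and a barrier is counted from the reactant at its lowest located minimum, unless something else is named. How high, then, does each path stand? From the Z-alkene path to the E-alkene path the barrier in electronic energy above the reactant at its lowest located minimum at ωB97M-V/def2-TZVP//B3LYP-D3(BJ)/def2-SVP in the gas phase goes down by 6.1 kcal/mol, from 50.5 kcal/mol to 44.4 kcal/mol. Those two barriers are the ones to keep in view. The E-alkene path is favoured over the Z-alkene path, of the paths computed.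

Do the products separate the paths as well? The reaction energy in electronic energy between the separate, relaxed molecules of the two sides at ωB97M-V/def2-TZVP//B3LYP-D3(BJ)/def2-SVP in the gas phase on the E-alkene path, -0.1 kcal/mol, is lower than that on the Z-alkene path, 1.4 kcal/mol.

What sets the two transition states apart? The carbon-carbon bond is the place to begin. C8-C7 at the Z-alkene transition state, 1.78 Å, is shorter than that bond at the E-alkene transition state, 1.82 Å. Then comes the carbon-oxygen bond, with its own pair of values: C9-O5 at the E-alkene transition state, 2.14 Å, is shorter than that bond at the Z-alkene transition state, 2.18 Å.

Each path can also be asked about itself. Of its two breaking bonds, which has gone further? C9-O5 is further along than C8-C7 at the E-alkene transition state, and at the Z-alkene transition state, C8-C7 is less advanced than C9-O5. Where along the way from reactant to products do the saddle points stand? The transition state is central in both paths. Do the charges on the reacting atoms tell the paths apart? The two paths are about the same in the charge on C8, the charge on C9, the charge on O5 and the charge on C7, all at the transition state.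

A sceptic's last question concerns the method. How does the pair of barriers look at the level used for the geometry? The barrier in electronic energy above the reactant at its lowest located minimum at B3LYP-D3(BJ)/def2-SVP in the gas phase on the Z-alkene path, 44.9 kcal/mol, is higher than that on the E-alkene path, 39.0 kcal/mol.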